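`[C-:8]#[O+:3].[H]/N=[C:5]1/C(C)N[N:2]1C`

What happens to the bonds when carbon monoxide meets this four-membered ring, and what does the calculation say of the barrier of the step?

In the ring molecule, C5 carries a double bond to a nitrogen bearing one hydrogen, and its two ring neighbours are N2 and a carbon bearing a methyl group and one hydrogen. N2 carries a methyl group, and its other ring neighbour is a nitrogen bearing one hydrogen. The reaction as drawn is `[C-:8]#[O+:3].[H]/N=[C:5]1/C(C)N[N:2]1C>>[H]/N=[C:5]1/C(C)N[N:2](C)[C:8]1=[O:3]`. The steps classed with this one are steps that start from two molecules, taken from a public data set and computed anew; they share one pattern of bonds with it: a carbon-carbon bond forms, a carbon-nitrogen bond forms, a carbon-nitrogen bond breaks and a carbon-oxygen triple bond becomes a double bond. Of a structure only the changing bonds, and which of them have an atom in common, decide on membership; 10 non-hydrogen atoms is the largest member's size.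

One molecule is carbon monoxide, drawn with a triple bond between C8 and O3, a formal negative charge on C8 and a formal positive charge on O3. The other is the ring of C5, N2, the nitrogen bearing hydrogen and the carbon bearing the methyl group. Two bonds form at C8: C8-C5 and N2-C8. N2-C5 breaks. C8-O3 is drawn double in the product, with no formal charge on C8 or O3. At the saddle point, C5, N2 and C8 form a three-membered ring of reacting atoms, and O3 lies outside it. The product has a five-membered ring in which C8 is a carbonyl carbon bonded to C5 and N2; N2 now bears C8 and its methyl group, and C5 bears C8 and its double bond to nitrogen.

The two barriers are taken from the separated molecules; one level serves throughout, B3LYP-D3(BJ)/def2-SVP, for geometries and harmonic frequencies too; free energies are for ideal gases at 1 atm each, 298.15 K; in this class two molecules meet at the saddle point. The Gibbs free energy of activation is the electronic barrier plus the changes in zero-point energy and thermal enthalpy, plus the entropy term, which is minus the temperature times the change in entropy. +10.1 kcal/mol: that is the correction of this step, whose barrier is 50.9 kcal/mol in electronic energy and 61.0 kcal/mol in free energy. Two molecules become one unit at the saddle point, so free motion turns into vibration: the entropy term alone comes to +10.7 kcal/mol. The class is counted over 66 steps: their median correction is +10.5 kcal/mol, and four in five of them fall between +9.5 kcal/mol and +11.4 kcal/mol; the step told here lies inside that range. Adding 10.5 kcal/mol to the electronic barrier of each of these steps gave the one in free energy to within 1.0 kcal/mol in at least four cases in five: the margin to keep. Checked on this step itself: 61.4 kcal/mol from the rule, 61.0 kcal/mol from the calculation, a distance of 0.4 kcal/mol, inside the margin. On the same geometries the more reliable ωB97M-V/def2-TZVP gives this step an electronic barrier of 60.4 kcal/mol.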